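Notes to self on `CC(C)C/[C:5]([CH:3]=[CH2:4])=[CH:2]/[CH:7]=[C:1]=O>>CC(C)C[C:5]1=[CH:3][CH2:4][C:1](=O)[CH:7]=[CH:2]1`: the forecaster's first thought was that a ketene end should make this closure easy.

The step drawn here, read from left to right, is a six-electron ring closure of a dienylketene to a cyclohexa-2,4-dienone.

Reading the structures before anything else. The open chain runs C4, C3, C5, C2, C7, C1, with the oxygen on C1 and the branched alkyl group on C5. C4 is a methylene end and C1 is the ketene carbon. The drawn product is a ketone with a six-membered ring. One bond forms, C1-C4, and no bond breaks. C3-C4, C2-C5 and C1-C7 each drop to a single bond. C5-C3 and C7-C2 each rise to a double bond. The carbon-oxygen bond stays on C1, which ends up as the ring carbonyl carbon, and C4 ends up as a ring methylene between C3 and C1.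

The forecaster reasoned that C1 would be strongly electrophilic. It pictured C4 reaching C1 through the in-plane orbital of the ketene. That approach should spare the chain the full helical twisting an ordinary triene would need. The forecaster concluded that the transition state would be reached with ease and with the new bond still long. The forecaster judged the closure strongly downhill because a cumulene would give way to a conjugated ring carbonyl and a new bond would be gained. It reasoned that such a step should put the saddle point on the reactant side, with the ring far from closed. It expected three things in the end: a low barrier, a long forming C1-C4 bond at the saddle point, and an early transition state.

That leaves three questions. How high is the barrier, how long is C1-C4 at the saddle point, and how far have the six changing bonds come?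

For the energies, what follows is electronic energy at ωB97M-V/def2-TZVP on geometries from B3LYP-D3(BJ)/def2-SVP in the gas phase wherever nothing else is named, with each barrier counted from the minimum at the reactant end of the path. The path has a single stage. Across the whole step the calculation gives a reaction energy of -31.8 kcal/mol in electronic energy between the minima at the two ends of the path at ωB97M-V/def2-TZVP//B3LYP-D3(BJ)/def2-SVP in the gas phase. Getting from the open chain to the saddle point costs a barrier of 9.4 kcal/mol in electronic energy above the minimum at the reactant end of the path at ωB97M-V/def2-TZVP//B3LYP-D3(BJ)/def2-SVP in the gas phase. The blind forecast of 13.0 kcal/mol for the barrier in electronic energy above the minimum at the reactant end of the path at ωB97M-V/def2-TZVP//B3LYP-D3(BJ)/def2-SVP in the gas phase came out 3.6 kcal/mol too high.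

Now the new bond itself. The closed ring has a C1-C4 distance of 1.53 Å at the product end of the path, and the optimised saddle point has a C1-C4 distance of 2.21 Å at the transition state. The forecast of 2.25 Å for C1-C4 came out 0.04 Å too long, which counts as a hit.

Next come charges and bond orders: the bond orders are of Wiberg's kind, in the IAO basis and the charges are IAO charges, at B3LYP-D3(BJ)/def2-SVP. The ends of the new bond hold 0.44 e on C1 at the reactant end of the path and -0.29 e on C4. At the saddle point they hold 0.40 e on C1 at the transition state and -0.33 e on C4. The forming bond shows a bond order of 0.28 for C1-C4, and C1-C4 has made 27% of its change in bond order. The two bonds drawn double in the ring carry a bond order of 1.28 for C7-C2 and a bond order of 1.24 for C5-C3. The three bonds drawn single in the ring carry a bond order of 1.46 for C1-C7, a bond order of 1.53 for C2-C5 and a bond order of 1.61 for C3-C4. The blind forecast that the transition state would be early holds: the saddle point is early.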